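Here is the step as drawn, with the reacting atoms labelled: `C/[N:2]=[N+:5](\C)[N-:9]C(=O)C(F)(F)F.CO/[CH:6]=[CH:4]/C>>CO[C@H:6]1[N:2](C)[N:5](C)[N:9](C(=O)C(F)(F)F)[C@@H:4]1C`.

As drawn, from left to right, this step is a 1,3-dipolar cycloaddition of an azimine to an alkene.

Start with the left-hand molecule, the azimine, whose chain of three nitrogens runs N2, N5, N9. N2 is one end of that chain: it carries a methyl group and is joined to N5 by a double bond. N5 is the middle atom, with a second methyl group and the formal positive charge. N9 is the other end, with the formal negative charge and a trifluoroacetyl group on it. The alkene has a methoxy group on C6 and a methyl group on C4, and these two groups are drawn trans across the C6-C4 double bond.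

The right-hand side is a single molecule, a saturated five-membered ring of three nitrogens and two carbons, and it carries no formal charges. Two bonds form. N2-C6 is a new bond, joining the methyl-bearing end of the nitrogen chain to the methoxy-bearing carbon. N9-C4 is the other new bond, joining the acylated nitrogen to the methyl-bearing carbon. N2-N5 drops to a single bond, and C6-C4 drops to a single bond as well. C6 and C4 are both stereocentres in the product, each drawn with a defined configuration.

The class is one in which two molecules become one; geometries, harmonic frequencies and energies are all computed at B3LYP-D3(BJ)/def2-SVP in the gas phase; a reaction energy here is the product side's energy less the reactant side's, taken between the separate, relaxed molecules of the two sides.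

The correction of this step is +4.1 kcal/mol: its reaction energy is -45.6 kcal/mol in electronic energy and -41.5 kcal/mol with zero-point energy.

Zero-point energy is what vibrations hold even at absolute zero; two molecules end as one, so free motion has turned into further vibrations, and the product side holds more zero-point energy.

Over all 22,029 computed steps in which two molecules become one, whatever their class, none larger than 28 non-hydrogen atoms, the corrections have their median at +4.5 kcal/mol; +3.4 kcal/mol to +5.6 kcal/mol holds four in five; for a similar step of a class not counted here: add 4.5 kcal/mol to its electronic reaction energy; margin 1.1 kcal/mol. That margin comes from the classes counted, most of them cycloadditions, and holds less often outside them.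

The 232 steps counted for this class have their median correction at +4.6 kcal/mol, and four in five of the corrections lie between +4.2 kcal/mol and +5.1 kcal/mol; this step lies under that range.

The reaction energy with zero-point energy of a further step of this class is estimated by its electronic reaction energy plus 4.6 kcal/mol, the margin being 0.5 kcal/mol (how far that range reaches from its median); the two margins come from how far the corrections scatter; the error of the level itself is in neither.

This step by the coarser rule: -41.1 kcal/mol, against -41.5 kcal/mol from the calculation, a gap of 0.4 kcal/mol, inside that rule's margin of 1.1 kcal/mol.

By the class's median, -45.6 kcal/mol plus 4.6 kcal/mol, the estimate for this step is -41.0 kcal/mol: a gap of 0.5 kcal/mol to the computed -41.5 kcal/mol, inside the class's margin of 0.5 kcal/mol; the nearer estimate is the coarser one; a step beyond the end of the class's range that lies nearer the median can still lie inside the class's margin, which is that range's longer side.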